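`COC(=O)[C:8]1=[C:3](c2ccccc2F)[CH2:5][C:9](=O)[O:7][CH2:1]1`

Notes on this one. Straight off the drawing, a methyl ester sits on C8, and a phenyl ring with fluorine ortho to its attachment point sits on C3: `COC(=O)[C:8]1=[C:3](c2ccccc2F)[CH2:5][C:9](=O)[O:7][CH2:1]1>>COC(=O)[C:8]([C:3](c1ccccc1F)=[CH2:5])=[CH2:1].O=[C:9]=[O:7]`. The step drawn here, read from left to right, is a retro-hetero-Diels-Alder loss of carbon dioxide from a 3,6-dihydro-2-pyranone to a diene.

The reactant is a single molecule built on a six-membered ring of five carbons and one oxygen, a cyclic ester. Going round it once: C8 is double-bonded to C3, C3 is joined to the methylene carbon C5, C5 to the carbonyl carbon C9, C9 to the ring oxygen O7, O7 to the methylene carbon C1, and C1 back to C8. C9 also carries its carbonyl oxygen, outside the ring. C3 and C8 carry no hydrogen, and C5 and C1 carry two each.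

The product side holds two separate molecules. One is an open-chain diene with a methylene carbon at each end: C1 is the end attached to C8, and C5 is the end attached to C3. The other is carbon dioxide, made up of C9, O7 and the carbonyl oxygen of the reactant.

Two bonds break: C5-C9 and C1-O7. No new bond links two atoms that were apart in the reactant. C5-C3 rises to a double bond. C8-C1 rises to a double bond. O7-C9 rises to a double bond. C3-C8 drops to a single bond, and it is the link between the two inner carbons of the diene.

The geometries come from B3LYP-D3(BJ)/def2-SVP and stay the same at both levels; the energies are electronic, in the gas phase; each reaction energy is taken between the separate, relaxed molecules of the two sides. The reaction energy of this step is 5.8 kcal/mol at B3LYP-D3(BJ)/def2-SVP, -0.5 kcal/mol at B3LYP-D3(BJ)/def2-TZVP: a shift of -6.3 kcal/mol; the reaction energy's sign turns between the two levels. Among the 492 steps counted for this class, the same change of level shifts the reaction energy by -6.4 kcal/mol in the median, by -7.1 kcal/mol to -5.9 kcal/mol in eight of ten; this step, one of those counted, lies inside that span. With a further step of this class in hand, the reaction energy at B3LYP-D3(BJ)/def2-TZVP is estimated as the one at B3LYP-D3(BJ)/def2-SVP less 6.4 kcal/mol, usually to within 0.7 kcal/mol, that span's farthest reach from its median; what the margin covers is the shift's spread among the counted steps, not the error of either level. For this step the rule yields 5.8 kcal/mol less 6.4 kcal/mol, that is -0.6 kcal/mol, against -0.5 kcal/mol at B3LYP-D3(BJ)/def2-TZVP, a gap of 0.1 kcal/mol, inside the margin.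

How often such an estimate holds was counted on some computed cases of the class; for further cases it may hold less often.

For steps of this kind ωB97M-V/def2-TZVP puts the reaction energy about 6 kcal/mol higher than B3LYP-D3(BJ)/def2-TZVP does, which would make it about +6 kcal/mol for this step. Whether the step is uphill or downhill therefore depends on the level.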